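This case is best discussed by separating what was available in advance from what was computed afterwards. What the forecaster could see was the reaction as drawn: `Fc1ccc([N:8]=[N+:6]=[N-:4])cc1.C[C:1](CC#N)=[CH2:5]>>C[C@:1]1(CC#N)[N:4]=[N:6][N:8](c2ccc(F)cc2)[CH2:5]1`. No computed energy, length or bond order stood before it, and nothing about the path between the two ends of the step.

As drawn, from left to right, this step is a 1,3-dipolar cycloaddition of an azide to an alkene.

Partner A is `[N-:4]=[N+:6]=[N:8]c1ccc(F)cc1`, which bears N4, N6 and N8, and partner B is `[CH2:5]=[C:1](C)CC#N`, which bears C1 and C5. The aryl ring, with its para-fluorine, stands on N8 of partner A. Partner B carries a methyl group and a cyanomethyl group on C1 and two hydrogens on C5. As drawn, N8-C5 and N4-C1 form, and a ring of five atoms closes.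

The forecaster judged that a methylene insulated the cyano group and that the para-fluorine would hardly alter the dipole. Neither partner would then count as strongly activated, and the frontier-orbital gap should be wide. The forecaster reasoned that the free energy must also pay for bringing two molecules into a tight, ordered geometry. From these two points the forecaster inferred a definite figure for the barrier.

The forecaster pictured C1 as a carbon being pyramidalized while bearing two groups, and it pictured C5 as open. The forecaster reasoned that the substituted nitrogen should dominate the orbital on the dipole side. The N8-C5 bond should therefore be the more advanced of the two, and the N4-C1 bond should trail it. The forecaster reasoned that the geometry change should be spread between reactant and product, and it concluded that the transition state should be central.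

The discussion now turns to the calculation. Here the level is ωB97M-V/def2-TZVP//B3LYP-D3(BJ)/def2-SVP in the gas phase, energies are told in free energy (low modes after Grimme, 1 M) and a barrier is measured from the complex of the two partners, save where something else is named. Along the computed profile, the path runs in one stage.

Two heights describe the climb. The calculation first gives a barrier of 12.7 kcal/mol in electronic energy above the separated molecules at B3LYP-D3(BJ)/def2-SVP in the gas phase. The second height is a barrier of 27.3 kcal/mol in free energy (low modes after Grimme, 1 M) above the complex of the two partners at ωB97M-V/def2-TZVP//B3LYP-D3(BJ)/def2-SVP in the gas phase. The blind forecast of 28.0 kcal/mol for the barrier in free energy (low modes after Grimme, 1 M) above the complex of the two partners at ωB97M-V/def2-TZVP//B3LYP-D3(BJ)/def2-SVP in the gas phase was 0.7 kcal/mol too high, which counts as a hit.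

Distortion of the two partners comes next: the electronic distortion energy of partner A at B3LYP-D3(BJ)/def2-SVP in the gas phase, 22.8 kcal/mol, is larger than that of partner B, 9.0 kcal/mol. Set beside these two costs stands an electronic interaction energy of -19.0 kcal/mol between the two distorted partners at the transition state at B3LYP-D3(BJ)/def2-SVP in the gas phase. The closed ring, for its part, comes with a reaction energy of -19.6 kcal/mol in free energy (low modes after Grimme, 1 M) between the minima at the two ends of the path at ωB97M-V/def2-TZVP//B3LYP-D3(BJ)/def2-SVP in the gas phase.

The geometry of the new bonds can now be taken one at a time. The optimised structure has N8-C5 at 2.14 Å at the transition state. The forecast of 2.10 Å for N8-C5 was 0.04 Å too short, which counts as a hit. The other new bond appears as N4-C1 at 2.14 Å. The forecast of 2.30 Å for N4-C1 was 0.16 Å too long. For scale, the finished ring has N8-C5 at 1.46 Å at the product end of the path and N4-C1 at 1.49 Å.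

Electronic structure offers a second view of the same geometry. The bond orders are of Wiberg's kind, in the IAO basis and the charges are IAO charges, at B3LYP-D3(BJ)/def2-SVP. The new bonds appear as N8-C5 with a bond order of 0.34 at the transition state and N4-C1 with a bond order of 0.35. Within the two partners, the calculation has N8-N6 with a bond order of 1.39, C5-C1 with a bond order of 1.51 and N4-N6 with a bond order of 2.09. At one end of the N8-C5 contact, the computed charges are N8 with a charge of -0.25 e at the reactant end of the path and N8 with a charge of -0.17 e at the transition state. At the other end they are C5 with a charge of -0.31 e at the reactant end of the path and C5 with a charge of -0.26 e at the transition state.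

How far have the forming bonds come? N8-C5 has covered 35% of the way to its product bond order, and N4-C1 has covered 36% of the way to its product bond order. The two forming bonds have made 36% of their change in bond order on average. The blind forecast that the transition state would be central does not hold: this is an early transition state.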